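The same two molecules, `CC(C)C#[N+][O-]` and `C/C=C/OC`, can join in two ways, and the paths differ in which alkene carbon meets which end of the other molecule. In the labelled form `CC(C)[C:7]#[N+:5][O-:3]`, C7 carries the isopropyl group and is joined to N5, and N5 is joined to the terminal oxygen O3. In `CO/[CH:6]=[CH:8]/C`, C6 carries the methoxy group, C8 carries the methyl group, and the two carbons share a double bond. C7 and O3 are thus the atoms that take on new partners, and C6 and C8 are the atoms on offer.

On the methoxy-bearing carbon at oxygen path, C7-C8 forms and O3-C6 forms: `CC(C)[C:7]#[N+:5][O-:3].CO/[CH:6]=[CH:8]/C>>CO[C@@H:6]1[O:3][N:5]=[C:7](C(C)C)[C@H:8]1C`. The product `CO[C@@H:6]1[O:3][N:5]=[C:7](C(C)C)[C@H:8]1C` has C6 bonded to two oxygens, O3 and the methoxy oxygen. On the methoxy-bearing carbon at carbon path the pairing is crossed, and C7-C6 forms and O3-C8 forms: `CC(C)[C:7]#[N+:5][O-:3].CO/[CH:6]=[CH:8]/C>>CO[C@H:6]1[C:7](C(C)C)=[N:5][O:3][C@@H:8]1C`. The product `CO[C@H:6]1[C:7](C(C)C)=[N:5][O:3][C@@H:8]1C` has C6 bonded to C7 and to the methoxy oxygen, and O3 bonded to C8, the carbon with the methyl group. Each product holds a ring of five atoms. The sequence around it is O3, C6, C8, C7, N5 on one path and O3, C8, C6, C7, N5 on the other. In each, C6-C8 drops to a single bond, and C7-N5 is drawn as a double bond.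

The structures leave these questions open. How far have the new bonds come when each path reaches its transition state? How high is each barrier? In what do the two transition states differ?

On each path the reacting atoms form a ring of five atoms at the transition state. Progress along the forming bonds can be put in numbers: by bond order is meant the Wiberg bond order in the IAO basis, at B3LYP-D3(BJ)/def2-SVP. Take the methoxy-bearing carbon at oxygen path. Its saddle point shows 2.20 Å for C7-C8 and 2.50 Å for O3-C6 at the transition state of the methoxy-bearing carbon at oxygen path. In this structure, the two forming bonds have made 23% of their change in bond order on average. Turning to the methoxy-bearing carbon at carbon path, the crossed pairing brings other atoms into contact, and the optimised structure has 2.15 Å for C7-C6 and 2.31 Å for O3-C8 at the transition state of the methoxy-bearing carbon at carbon path. Here, the two forming bonds have made 30% of their change in bond order on average.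

Now the energies. Barriers are counted from the separated molecules; unless something else is named they are given in electronic energy, in the gas phase, at ωB97M-V/def2-TZVP//B3LYP-D3(BJ)/def2-SVP. Going from the methoxy-bearing carbon at carbon path to the methoxy-bearing carbon at oxygen path lowers the barrier in electronic energy above the separated molecules at ωB97M-V/def2-TZVP//B3LYP-D3(BJ)/def2-SVP in the gas phase by 4.0 kcal/mol, from 17.0 kcal/mol to 13.0 kcal/mol. The methoxy-bearing carbon at oxygen path is favoured over the methoxy-bearing carbon at carbon path, of the paths computed.

Where along the path do the saddle points stand? In the calculation, the transition state is early in both paths. How do the forming bonds compare, path against path? The mean share of their change in bond order that the two forming bonds have made at the transition state of the methoxy-bearing carbon at oxygen path, 23%, is smaller than that at the transition state of the methoxy-bearing carbon at carbon path, 30%. And how evenly do the two new bonds develop on each path? The synchronicity at the transition state of the methoxy-bearing carbon at carbon path, 0.85, is larger than that at the transition state of the methoxy-bearing carbon at oxygen path, 0.73.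

What of the two products, with their different ring sequences? The reaction energy in electronic energy between the separate, relaxed molecules of the two sides at ωB97M-V/def2-TZVP//B3LYP-D3(BJ)/def2-SVP in the gas phase on the methoxy-bearing carbon at carbon path, -46.2 kcal/mol, is higher than that on the methoxy-bearing carbon at oxygen path, -53.6 kcal/mol. A second pair of barriers comes from the method that optimised the structures: the barrier in electronic energy above the separated molecules at B3LYP-D3(BJ)/def2-SVP in the gas phase on the methoxy-bearing carbon at oxygen path, 8.0 kcal/mol, is lower than that on the methoxy-bearing carbon at carbon path, 11.4 kcal/mol.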